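Which bonds separate the two sides of this step, and what does the calculation give for it? In `CCS[CH:8]=[CH2:6].FC(F)(F)[C:3](=[O:2])[O:9][OH:5]>>CCS[C@@H:8]1[CH2:6][O:5]1.FC(F)(F)[C:3]([OH:2])=[O:9]`, the sulfur of an ethylsulfanyl group sits directly on C8, C8 is double-bonded to C6, and C6 is a methylene end; in the other reactant, O5 carries H5 and is bonded to O9, and O9 is attached to C3, which also bears the trifluoromethyl group and the carbonyl oxygen O2. The step drawn here, read from left to right, is an epoxidation of an alkene by a peracid (the Prilezhaev reaction). The left side holds ethyl vinyl sulfide and trifluoroperacetic acid; the right side holds an epoxide and trifluoroacetic acid. C6-O5 and C8-O5 are new bonds, and they close a three-membered ring of C6, C8 and O5. In that ring, C8 bears the sulfur and one hydrogen and is drawn with a defined configuration, while C6 is a methylene group. C6-C8 drops to a single bond. O5-O9 breaks, and O5 passes to the two alkene carbons. O5-H5 breaks as well, and H5 passes to O2, where H5-O2 is a new bond. O9-C3 rises to a double bond, and C3-O2 drops to a single bond. O2 is the hydroxyl oxygen of the acid on the right, and O9 is its carbonyl oxygen. The comparison is of electronic energies in the gas phase; reaction energies are differences between the separate, relaxed molecules of the two sides; one set of geometries, optimised at B3LYP-D3(BJ)/def2-SVP, serves both levels. At B3LYP-D3(BJ)/def2-SVP this step's reaction energy is -49.9 kcal/mol; at ωB97M-V/def2-TZVP it is -51.9 kcal/mol: a shift of -2.0 kcal/mol. Among the 503 steps counted for this class, the shift has its median at -2.0 kcal/mol; -2.8 kcal/mol to -1.4 kcal/mol holds eight of ten; this step is among those counted and lies inside that span. For a further step of this class, the reaction energy at ωB97M-V/def2-TZVP is estimated as the one at B3LYP-D3(BJ)/def2-SVP less 2.0 kcal/mol, with a margin of 0.8 kcal/mol (how far the span above reaches from its median); the margin is on the shift between the two levels alone, not on how accurate either level is. On this step -49.9 kcal/mol less 2.0 kcal/mol gives -51.9 kcal/mol, which is the value computed at ωB97M-V/def2-TZVP to the tenth.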